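`[BH3-:7][NH3+:3].Fc1cc(F)cc([N:4]=[CH2:9])c1`

What stands at the reacting atoms? B7 carries three hydrogens and is bonded to N3, which carries three hydrogens as well. C9 is a methylene end, double-bonded to N4, and N4 bears a ring with two fluorine atoms. Written out, the step is `[BH3-:7][NH3+:3].Fc1cc(F)cc([N:4]=[CH2:9])c1>>[BH2:7][NH2:3].Fc1cc(F)cc([NH:4][CH3:9])c1`. As drawn, from left to right, this step is a transfer of two hydrogens from an amine borane to an imine. As drawn, H3-N3 and B7-H7 break, while H3-N4 and H7-C9 form.

What would one expect from these structures alone? The forecaster reasoned that the negatively polarized hydrogen on boron would seek the electrophilic carbon, and that the positively polarized hydrogen on nitrogen would seek the basic nitrogen. The forecaster thought that the two fluorines would make C9 more electrophilic and N4 less basic, and it judged that the net effect would be a mild lowering of the barrier. For the energy of the whole step, the forecaster reasoned that losing the carbon-nitrogen double bond should release energy, and that forming the boron-nitrogen product should cost a little.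

A sceptic first asks what the word barrier refers to. Barriers are counted from the separated molecules; unless something else is named they are given in electronic energy, in the gas phase, at ωB97M-V/def2-TZVP//B3LYP-D3(BJ)/def2-SVP. How high, then, is the saddle point? The calculation gives a barrier of 7.2 kcal/mol in electronic energy above the separated molecules at ωB97M-V/def2-TZVP//B3LYP-D3(BJ)/def2-SVP in the gas phase. The blind forecast of 22.0 kcal/mol for the barrier in electronic energy above the separated molecules at ωB97M-V/def2-TZVP//B3LYP-D3(BJ)/def2-SVP in the gas phase came out 14.8 kcal/mol too high.

Is that the only number a careful reader needs? Adding zero-point energy, the calculation has a barrier of 6.8 kcal/mol in electronic energy with zero-point energy above the separated molecules at ωB97M-V/def2-TZVP//B3LYP-D3(BJ)/def2-SVP in the gas phase. Enthalpy comes next, with a barrier of 5.8 kcal/mol in enthalpy above the separated molecules at ωB97M-V/def2-TZVP//B3LYP-D3(BJ)/def2-SVP in the gas phase. Free energy brings a barrier of 17.9 kcal/mol in free energy (harmonic, 1 atm) above the separated molecules at ωB97M-V/def2-TZVP//B3LYP-D3(BJ)/def2-SVP in the gas phase. The low-mode treatment yields a barrier of 18.7 kcal/mol in free energy (low modes after Grimme, 1 atm) above the separated molecules at ωB97M-V/def2-TZVP//B3LYP-D3(BJ)/def2-SVP in the gas phase. What about the reference state? The standard state of a free energy for dissolved species says at which concentration each species is reckoned. On that footing the harmonic treatment stands at a barrier of 16.0 kcal/mol in free energy (harmonic, 1 M) above the separated molecules at ωB97M-V/def2-TZVP//B3LYP-D3(BJ)/def2-SVP in the gas phase. The low-mode treatment stands at a barrier of 16.8 kcal/mol in free energy (low modes after Grimme, 1 M) above the separated molecules at ωB97M-V/def2-TZVP//B3LYP-D3(BJ)/def2-SVP in the gas phase.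

And must the count start from the separated molecules? The two partners also form a complex, and the path begins there. From that zero the calculation reports a barrier of 16.6 kcal/mol in electronic energy above the complex of the two partners at ωB97M-V/def2-TZVP//B3LYP-D3(BJ)/def2-SVP in the gas phase. The free energy on the same footing shows a barrier of 17.2 kcal/mol in free energy (harmonic, 1 atm) above the complex of the two partners at ωB97M-V/def2-TZVP//B3LYP-D3(BJ)/def2-SVP in the gas phase. How far apart do the two zeros lie? Counted from the complex of the two partners the barrier in electronic energy at B3LYP-D3(BJ)/def2-SVP in the gas phase is 12.5 kcal/mol higher than counted from the separated molecules. Keep basis-set superposition in mind: with a double-zeta basis, partners that sit close use each other's basis functions, so the complex and the saddle point both come out a few kcal/mol too low relative to the separated molecules.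

Where does the step lead?

The path ends with a reaction energy of -31.2 kcal/mol in electronic energy between the minima at the two ends of the path at ωB97M-V/def2-TZVP//B3LYP-D3(BJ)/def2-SVP in the gas phase. The geometry level has a reaction energy of -30.7 kcal/mol in electronic energy between the minima at the two ends of the path at B3LYP-D3(BJ)/def2-SVP in the gas phase. The molecules show a reaction energy of -36.4 kcal/mol in electronic energy between the separate, relaxed molecules of the two sides at ωB97M-V/def2-TZVP//B3LYP-D3(BJ)/def2-SVP in the gas phase. The blind forecast of -14.0 kcal/mol for the reaction energy in electronic energy between the separate, relaxed molecules of the two sides at ωB97M-V/def2-TZVP//B3LYP-D3(BJ)/def2-SVP in the gas phase came out 22.4 kcal/mol too high.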